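`COC(=O)C[N+:4](=[CH2:2])[O-:3].c1coc([C:8]#[N:1])n1`

Which bonds have to be made and broken between C2, N1, O3 and C8? Read them off the step as drawn: `COC(=O)C[N+:4](=[CH2:2])[O-:3].c1coc([C:8]#[N:1])n1>>COC(=O)C[N:4]1[CH2:2][N:1]=[C:8](c2ncco2)[O:3]1`. The step drawn here, read from left to right, is a 1,3-dipolar cycloaddition of a nitrone to a nitrile.

Take the nitrone on the left. Its centre is N4, which carries a formal plus charge and has three neighbours: O3, with a formal minus charge; C2, a methylene end joined to N4 by a double bond; and a methylene group that leads on to a methyl ester. Now the nitrile. C8 is joined to N1 by a triple bond, and N1 has no other neighbour. On its other side C8 bears an oxazole ring, a five-membered ring with one oxygen and one nitrogen, attached through the carbon between those two ring atoms.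

What has to be made? Two bonds form: C2-N1 joins the methylene end to the nitrile nitrogen, and O3-C8 joins the nitrone oxygen to the nitrile carbon. What has to be broken? As drawn, no bond breaks outright. C2-N4 drops to a single bond, and N1-C8 drops to a double bond. The reacting atoms are therefore C2, N4 and O3 of the nitrone with N1 and C8 of the nitrile, and at the saddle point they form a ring of five atoms.

What is new in the product? It holds a five-membered ring closed through O3, N4, C2, N1 and C8, with no formal charge left on N4 or O3, and with the oxazole ring on C8 and the ester-bearing methylene group on N4 as its substituents.

In this class two molecules meet at the saddle point; level, geometries and harmonic frequencies: B3LYP-D3(BJ)/def2-SVP; ideal gases, 298.15 K, 1 atm each; barriers count from the separated molecules. Added here are the changes in zero-point energy and thermal enthalpy and the entropy term, which is minus the temperature times the change in entropy. In electronic energy 4.5 kcal/mol, in free energy 19.0 kcal/mol: this reaction's correction comes to +14.5 kcal/mol. Two molecules become one unit at the saddle point, so free motion turns into vibration: the entropy term alone comes to +13.5 kcal/mol. Over 49 counted reactions of the class: a median of +14.1 kcal/mol, +13.5 kcal/mol to +14.8 kcal/mol for four in five; here it lies inside that range. A margin of 0.7 kcal/mol around the electronic barrier plus 14.1 kcal/mol took in at least four in five of these reactions: keep it for a further reaction. This reaction's own sum, 18.6 kcal/mol, misses the computed 19.0 kcal/mol by 0.4 kcal/mol: inside the margin.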